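Which bonds have to be made and broken between the labelled atoms of `C/[N:9]=[C:4](\C)[O:6][c:5]1ccccc1C=O>>C[N:9]([C:4](C)=[O:6])[c:5]1ccccc1C=O`, what sits at those atoms, and what barrier does the step have? As drawn, from left to right, this step is a Chapman rearrangement.

C5-N9 has to form and C5-O6 has to break, and in the same step O6-C4 rises to a double bond while C4-N9 drops to a single bond. The reactant is an aryl imidate. C4 bears a methyl group, a single bond to O6 and a double bond to N9. N9 carries a methyl group as its one further substituent. O6 links C4 to C5, a carbon of a benzene ring. The ring carbon next to C5 carries an aldehyde group, and the other four ring carbons each bear a hydrogen. The aldehyde group appears in no bond that changes, and neither do the ring's own bonds or the two methyl groups. C4 stays bonded to both O6 and N9 in reactant and product, so the atom that leaves O6 for N9 is C5 with its ring. Reactant and product are isomers: one molecule on each side, with no atom gained or lost. New in the product is a tertiary amide: N9 now bears the ring at C5, its methyl group and C4, while C4 bears its methyl group and O6 as a carbonyl oxygen.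

Both barriers are electronic energies in the gas phase, counted from the reactant at its lowest located minimum, on geometries from B3LYP-D3(BJ)/def2-SVP. At M06-2X/def2-TZVP this step's barrier is 34.4 kcal/mol, at ωB97M-V/def2-TZVP 32.2 kcal/mol: a move by -2.2 kcal/mol. Among the 117 steps of its class computed alike the median move is -3.1 kcal/mol; between -3.9 kcal/mol and -2.7 kcal/mol lie eight of ten: this step lies over the upper end of that span. Add the class's median to a barrier at M06-2X/def2-TZVP: in eight of ten or more of these steps the sum lay within 0.8 kcal/mol of the barrier at ωB97M-V/def2-TZVP; on a next step of the class allow for as much. For this step the sum did not come within the allowance: 31.3 kcal/mol, 0.9 kcal/mol from its barrier at ωB97M-V/def2-TZVP; taken as it is, the barrier at M06-2X/def2-TZVP misses that at ωB97M-V/def2-TZVP by 2.2 kcal/mol; this step is one of the 117 steps counted.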